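What could the forecaster see, and what not? It had the drawn reaction, `[CH:9](=[N:1]\c1ccc(cc1)F)/[C@H]([C@@H]1C(=O)CCC2=C[C@@H](C[C@@H](C)[C@@]21C)O)C.C1C[N:3]([C@@H](C1)[C:7](=O)[OH:4])/[CH:10]=[CH:5]\C>>O=[C:7]([O-:4])[C@@H]1CCC/[N+:3]1=[CH:10]\[C@H:5](C)[C@@H:9]([C@H]([C@H]1[C@@]2(C)[C@H](C)C[C@@H](O)C=C2CCC1=O)C)[NH:1]c1ccc(cc1)F`, and it knew which bonds change. It had no number of the calculation. As drawn, C9 carries a double bond to N1, C5 and C10 share a double bond, N3 sits on C10, and O4 carries H4 in the acid group at C7. Between the two sides C9-C5 forms, N1-H4 forms and H4-O4 breaks. In the product N3 bears a formal positive charge and O4 a formal negative one.

The drawing shows an addition of a proline enamine to an imine.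

What has to be known? Three things: how high the barrier is, how long C9-C5 is at the saddle point, and how long H4-O4 is there.

The forecaster reasoned that the acid on the proline unit would deliver H4 to N1 in the same event that joins C5 to C9. It argued that separated charge would be poorly stabilised here, and it reasoned that the proton must therefore move substantially with the carbon-carbon bond formation. It thought an imine nitrogen a much better base than a carbonyl oxygen, so it expected H4-O4 to be stretched clearly beyond a normal hydroxyl length. The forecaster judged that C9-C5 should be fairly advanced at the transition state. For the barrier, the forecaster reasoned that attraction between the two large partners would offset much of the cost. It expected the branched groups around C9 and the charge separation to push the other way. The forecaster concluded that the barrier should be positive.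

What stands behind the numbers that answer this?

The neural network potential OrbMol v2 gave both energies and geometries.

Barriers count from the separate molecules, as gas-phase electronic energy, where nothing else is named.

How do the two sides compare? This step has a reaction energy that comes to -11.3 kcal/mol between the separate, relaxed molecules of both sides.

How high is the saddle point? The computation shows a barrier of 7.9 kcal/mol, and the blind guess of 7.0 kcal/mol for the barrier lay 0.9 kcal/mol too low. The barrier rests on a single initial conformer.

What does that saddle point look like? Bond orders are of Wiberg's kind, by GFN2-xTB. For the two forming bonds the structure has a bond order of 0.25 for C9-C5 at the transition state and a bond order of 0.78 for N1-H4. For the breaking bond there is a bond order of 0.10 for H4-O4. Beside these stand a bond order of 1.48 for C10-C5 and a bond order of 1.35 for N3-C10. The imine and acid groups add a bond order of 1.44 for C9-N1 and a bond order of 1.41 for O4-C7.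

And the lengths? For the new carbon-carbon bond the calculation gives a C9-C5 length of 1.59 Å in the path's last minimum. Against this stands C9-C5 at 2.36 Å at the saddle point, and the guess of 2.05 Å for C9-C5 was 0.31 Å too short.

What of the proton? On N1 the optimised structures have an N1-H4 length of 1.06 Å at the transition state beside N1-H4 at 1.02 Å at the product end of the path. Its bond to O4 measures H4-O4 at 0.98 Å at the reactant end. Against that comes H4-O4 at 1.61 Å at the saddle point, and the forecast of 1.25 Å for H4-O4 proved 0.36 Å too short. The potential imitates ωB97M-V with def2-TZVPD. One shift fitted to DFT on similar steps lowered the energy of the saddle point by three tenths of a kcal/mol.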